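`C[C:8](=[CH2:1])[CH2:4][S@@:7](C)=[N:6]C(=O)c1ccc(Br)cc1`

The bonds to be made and broken, C1-N6 and C4-S7, are those of the reaction `C[C:8](=[CH2:1])[CH2:4][S@@:7](C)=[N:6]C(=O)c1ccc(Br)cc1>>C[C:8]([CH2:1][N:6](C(=O)c1ccc(Br)cc1)[S:7]C)=[CH2:4]`. The step drawn here, read from left to right, is a [2,3] rearrangement of an allyl sulfilimine to an N-allyl sulfenamide.

The reactant has S7 at its centre, with three neighbours: a methyl group, the methylene carbon C4 and the nitrogen N6. It is drawn with a defined configuration at S7. N6 is joined to S7 by a drawn double bond, and its other neighbour is the carbonyl carbon of a para-bromobenzoyl group. The allyl part runs from C4 through C8 to C1: C4 is a methylene carbon, C8 bears a methyl group, and C1 is the terminal methylene carbon of the drawn double bond to C8. In the product, C1-N6 forms, joining that terminal methylene carbon to the nitrogen, and C4-S7 breaks. C1-C8 drops to a single bond, and C8-C4 rises to a double bond, with C4 now the terminal methylene carbon. N6 has three neighbours in the product: C1, S7 and the carbonyl carbon. S7 has two, N6 and its methyl group, and the product is drawn with no configuration at sulfur. The sulfur-nitrogen bond is drawn double on the left and single on the right.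

Nothing was optimised in a solvent model: the gas-phase geometries are kept, and the energy in such a model is computed on them as they are; all barriers rest on electronic energies from B3LYP-D3(BJ)/def2-SVP; each barrier stands above the reactant at its lowest located minimum. For this step a barrier of 19.1 kcal/mol in a conductor-like polarizable continuum model of acetonitrile stands beside one of 18.3 kcal/mol in the SMD (solvation model based on density) continuum model of acetonitrile; that makes a shift of -0.8 kcal/mol. Taking the 43 counted steps of the class together, the barrier shifts by a median of -0.7 kcal/mol, in eight of ten steps by -0.8 kcal/mol to -0.4 kcal/mol; this step is one of the counted; it lies at the lower edge of that span. Should a further step of the class come up, the barrier in the conductor-like model of acetonitrile less 0.7 kcal/mol serves as the estimate of the one in the SMD model of acetonitrile; the margin on that is 0.3 kcal/mol (so far does the span reach from its median); that margin is on the change of model alone. Carried out on this step, the rule gives 19.1 kcal/mol less 0.7 kcal/mol, that is 18.4 kcal/mol, and the calculation in the SMD model of acetonitrile has 18.3 kcal/mol, so that 0.1 kcal/mol lies between the two, inside the margin; the barrier in the conductor-like model of acetonitrile, left as it is, lies 0.8 kcal/mol from the value computed in the SMD model of acetonitrile. On the same geometries the more reliable ωB97M-V/def2-TZVP puts this step's gas-phase barrier 11.2 kcal/mol higher than B3LYP-D3(BJ)/def2-SVP does.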